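Which number do I quote as the barrier of this step?

Let us start with what is drawn: `C[N:6]=[N+:4]=[N-:8].CC(=O)[C:2](C)=[CH2:1]>>CC(=O)[C@@:2]1(C)[N:8]=[N:4][N:6](C)[CH2:1]1`. In the left-hand molecule, N6 carries a methyl group, N4 stands in the middle of the three-nitrogen chain, and N8 stands at its open end with no group attached. In the second molecule, C1 is a methylene end, while C2 carries a methyl group and an acetyl group. The new bonds are N6-C1 and N8-C2, so a ring of five atoms closes, made up of C1, C2, N8, N4 and N6. C1-C2 drops to a single bond, and so does N6-N4. The step drawn here, read from left to right, is a 1,3-dipolar cycloaddition of an azide to an alkene. In the optimised transition state the reacting atoms form a ring of five atoms, and the arrangement is s-cis: the oxygen of the non-reacting carbonyl group lies on the same side of its bond to C2 as the double bond C1-C2.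

That saddle point is one structure, yet several correct numbers can be quoted for it. So let us put the questions in order. How high is the barrier under one stated convention? What do other levels give for the same structures? What does a surrounding continuum do to the number? And where does the step lead?

We need a convention before any energy: here the level is ωB97M-V/def2-TZVP//B3LYP-D3(BJ)/def2-SVP in the gas phase, energies are told in electronic energy and a barrier is measured from the separated molecules, save where something else is named. On that footing, the cycloaddition has a 16.4 kcal/mol barrier above the separated molecules, in electronic energy at ωB97M-V/def2-TZVP//B3LYP-D3(BJ)/def2-SVP in the gas phase.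

Now hold the structures still and change only the method. Keeping the structures of the saddle point and of the minima on both sides as B3LYP-D3(BJ)/def2-SVP gave them, the barrier in electronic energy above the separated molecules in the gas phase is 10.6 kcal/mol at B3LYP-D3(BJ)/def2-SVP, 15.1 kcal/mol at M06-2X/6-311+G(d,p), 10.1 kcal/mol at PBE0-D3(BJ)/def2-SVP, 13.9 kcal/mol at PBE0-D3(BJ)/def2-TZVP and 16.4 kcal/mol at ωB97M-V/def2-TZVP.

Each of these can be set against the level that supplied the structures, and the shift is then a number of its own. Take the pairs one at a time. Going from B3LYP-D3(BJ)/def2-SVP to M06-2X/6-311+G(d,p)//B3LYP-D3(BJ)/def2-SVP, in electronic energy in the gas phase, raises the barrier, counted from the separated molecules, by 4.5 kcal/mol. The second comparison runs the same way: going from B3LYP-D3(BJ)/def2-SVP to PBE0-D3(BJ)/def2-SVP//B3LYP-D3(BJ)/def2-SVP, in electronic energy in the gas phase, moves the barrier, counted from the separated molecules, by 0.5 kcal/mol: the two values count as about the same. The third one is this: going from B3LYP-D3(BJ)/def2-SVP to PBE0-D3(BJ)/def2-TZVP//B3LYP-D3(BJ)/def2-SVP, in electronic energy in the gas phase, raises the barrier, counted from the separated molecules, by 3.3 kcal/mol.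

Last comes the surrounding continuum, in two solvents and two models each. For the one solvent, going from the gas phase to a conductor-like polarizable continuum model of acetonitrile at B3LYP-D3(BJ)/def2-SVP, in electronic energy, raises the barrier, counted from the separated molecules, by 1.5 kcal/mol. With the other model of that solvent, going from the gas phase to the SMD (solvation model based on density) continuum model of acetonitrile at B3LYP-D3(BJ)/def2-SVP, in electronic energy, moves the barrier, counted from the separated molecules, by 0.3 kcal/mol: the two values count as about the same. The second solvent gives its own pair of answers. Here, going from the gas phase to a conductor-like polarizable continuum model of toluene at B3LYP-D3(BJ)/def2-SVP, in electronic energy, moves the barrier, counted from the separated molecules, by 0.9 kcal/mol: the two values count as about the same. Its companion model completes the set: going from the gas phase to the SMD (solvation model based on density) continuum model of toluene at B3LYP-D3(BJ)/def2-SVP, in electronic energy, moves the barrier, counted from the separated molecules, by 0.5 kcal/mol: the two values count as about the same.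

That leaves where the step leads: the five-membered ring `CC(=O)[C@]1(C)CN(C)N=N1`. The path has a reaction energy of -21.1 kcal/mol between the minima at the two ends of the path, in electronic energy at B3LYP-D3(BJ)/def2-SVP in the gas phase. The path also has a reaction energy of -26.5 kcal/mol between the minima at the two ends of the path, in electronic energy at ωB97M-V/def2-TZVP//B3LYP-D3(BJ)/def2-SVP in the gas phase.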